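`C[C:8]1=[C:5](c2ccoc2)[CH2:9][C:7](=O)[O:1][CH2:2]1>>C[C:8]([C:5](c1ccoc1)=[CH2:9])=[CH2:2].O=[C:7]=[O:1]`

`CC(=O)O[C:5]1=[C:8](C)[CH2:2][O:1][C:7](=O)[CH2:9]1>>CC(=O)O[C:5]([C:8](C)=[CH2:2])=[CH2:9].O=[C:7]=[O:1]`

The two reactions shown share their class: either one, taken from left to right as drawn, is a retro-hetero-Diels-Alder loss of carbon dioxide from a 3,6-dihydro-2-pyranone to a diene.

One group separates the two structures: C5 bears a 3-furyl group in the 3-furyl member and an acetoxy group in the acetoxy member. The furan ring is joined to C5 through one of its ring carbons, the acetoxy group through its single-bonded oxygen. On the left-hand side of each reaction stands one molecule, with a six-membered ring of C8, C5, C9, C7, O1 and C2 and a carbonyl oxygen on C7. On the right-hand side stand two molecules: carbon dioxide, made up of C7, O1 and that carbonyl oxygen, and an open-chain diene with the carbon chain C2, C8, C5, C9. In both members, C9-C7 and C2-O1 are gone. C9-C5 rises to a double bond, C8-C2 rises to a double bond and O1-C7 rises to a double bond, while C5-C8 drops to a single bond. The changed group sits directly on C5, an atom whose bonds change: on the left-hand side C5 is a ring carbon, on the right-hand side an inner carbon of the diene.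

Lower means further towards the negative; at 1.0 kcal/mol or less apart, two reaction energies are too close to call; for both members the reaction energy is taken between the separate, relaxed molecules of the two sides, right-hand side less left-hand side; reactants and products keep the structures optimised at B3LYP-D3(BJ)/def2-SVP, at whichever level their energy is computed; the four reaction energies are electronic energies, computed for the gas phase.

For the reaction energy at B3LYP/def2-SVP the calculation returns 1.5 kcal/mol for the 3-furyl member and 0.6 kcal/mol for the acetoxy member: too close to call, the difference being 0.9 kcal/mol.

The 3-furyl member's reaction energy at B3LYP-D3(BJ)/def2-SVP amounts to 5.8 kcal/mol, the acetoxy member's to 4.3 kcal/mol, so that the acetoxy member lies 1.5 kcal/mol lower.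

Subtracting the 3-furyl member's reaction energy from the acetoxy member's gives the energy of a formal exchange: the acetoxy member's reaction forwards, the 3-furyl member's backwards.

The shifts from B3LYP/def2-SVP to B3LYP-D3(BJ)/def2-SVP are +4.3 kcal/mol (the 3-furyl member) and +3.7 kcal/mol (the acetoxy member); with its sign, the difference is -0.9 kcal/mol before and -1.5 kcal/mol after the change, 0.6 kcal/mol apart.

From 306 reactions of this class 387 pairs were formed and counted: the median shift of a reaction energy is 4.5 kcal/mol in size, the median change of a difference 0.4 kcal/mol; eight in ten differences change by 0.9 kcal/mol or less; 276 pairs can be ranked at B3LYP/def2-SVP, and at B3LYP-D3(BJ)/def2-SVP the ranking is unchanged in 258, reversed in none and lost, as too close, in 18; this pair was itself counted.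

Given a further pair from this class, the difference at B3LYP/def2-SVP serves as the estimate at B3LYP-D3(BJ)/def2-SVP, to within 0.9 kcal/mol eight times out of ten; in 258 of the 276 ranked pairs the lower member stays the same; single reaction energies are shifted at least twice as much, 4.5 kcal/mol against 0.4 kcal/mol in the median; agreement between the two settings is counted; the accuracy of either level is a separate matter.

This pair: a change of 0.6 kcal/mol in the difference, within the 0.9 kcal/mol that covers eight pairs in ten; and a ranking is possible at B3LYP-D3(BJ)/def2-SVP (the acetoxy member lower) but not at B3LYP/def2-SVP.

How often such an estimate holds was counted on some computed cases of the class; for further cases it may hold less often.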